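`O=[C:9]1[O:1][CH2:8][C@H:2]1c1ccccn1`

One group is swapped: the 2-pyridyl group on C2 of `O=[C:9]1[O:1][CH2:8][C@H:2]1c1ccccn1` gives way to the trifluoromethyl group on C2 of `O=[C:9]1[O:1][CH2:8][C@H:2]1C(F)(F)F`. Draw the two side by side and C2 is the one spot that differs. Both molecules are four-membered lactones, and the rest of the drawing is identical.

Each one comes apart into carbon dioxide and an alkene. The 2-pyridyl case runs as `O=[C:9]1[O:1][CH2:8][C@H:2]1c1ccccn1>>O=[C:9]=[O:1].c1ccc([CH:2]=[CH2:8])nc1`, and the trifluoromethyl case ends in `O=[C:9]=[O:1]` and `[CH2:8]=[CH:2]C(F)(F)F`. Two ring bonds break: C2-C9 and C8-O1. C2-C8 rises to a double bond, and O1-C9 rises to a double bond as well, the one that ends up in carbon dioxide. The varied group therefore sits directly on a reacting atom: C2 loses its bond to C9 and becomes one end of the new alkene. C8-O1 starts one atom along from C2, at C8.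

That leaves a few plain questions for anyone planning to make either alkene this way. What does swapping the group do to the height of the barrier? Does the swap show at C2-C9, the breaking bond on C2 itself? Does it reach C8-O1 on the other side of the ring? And where does the step end in each case?

Start with the height. Barriers are counted from the reactant at its lowest located minimum; unless something else is named they are given in electronic energy, in the gas phase, at ωB97M-V/def2-TZVP//B3LYP-D3(BJ)/def2-SVP. Between these two lactones, going from the 2-pyridyl member to the trifluoromethyl member raises the barrier in electronic energy above the reactant at its lowest located minimum at ωB97M-V/def2-TZVP//B3LYP-D3(BJ)/def2-SVP in the gas phase by 2.0 kcal/mol, from 41.2 kcal/mol to 43.2 kcal/mol.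

Now for the transition states, one member and then the other. By bond order is meant the Wiberg bond order in the IAO basis, at B3LYP-D3(BJ)/def2-SVP. The group stands on C2. The bond to ask about next is C2-C9. The 2-pyridyl lactone has a C2-C9 distance of 1.89 Å at the transition state of the 2-pyridyl member, and the trifluoromethyl lactone has a C2-C9 distance of 1.92 Å at the transition state of the trifluoromethyl member.

Then comes the other breaking bond, C8-O1, and the question of how evenly the two breaking bonds go. For these, the two members are about the same in the C8-O1 distance, the mean share of their change in bond order that the two breaking bonds have made and the synchronicity, all at the transition state. Where does the saddle point stand on the way from lactone to products? In the calculation, the transition state is central in both members.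

The end of the step is the next thing to compare, with carbon dioxide and the alkene on the product side of each. For the finished step, the reaction energy in electronic energy between the separate, relaxed molecules of the two sides at ωB97M-V/def2-TZVP//B3LYP-D3(BJ)/def2-SVP in the gas phase for the 2-pyridyl member, -11.4 kcal/mol, and that for the trifluoromethyl member, -12.0 kcal/mol, are about the same.

The calculation also has a pair of barriers from the method that built the geometries, and there the barrier in electronic energy above the reactant at its lowest located minimum at B3LYP-D3(BJ)/def2-SVP in the gas phase for the 2-pyridyl member, 36.6 kcal/mol, is lower than that for the trifluoromethyl member, 39.9 kcal/mol.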